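A: Here is the step: `c1c[c:9](C2CCC2)[cH:4][cH:10][c:3]1[O:8][CH2:6][CH:11]=[CH2:7]>>C1=C[C:9](C2CCC2)=[CH:4][C@@H:10]([CH2:7][CH:11]=[CH2:6])[C:3]1=[O:8]`. The forecaster reasoned that the ring would pay for this step.

B: Before the cost, read the drawing for me. What is joined to what?

A: As drawn, from left to right, this step is a Claisen-type [3,3]-sigmatropic rearrangement of an allyl vinyl or allyl aryl ether, sulfide or amine. O8 sits on the ring carbon C3, and C10 is a ring neighbour of C3. The chain runs from O8 through C6 and C11 to C7, and the cyclobutyl group stands on C9, across the ring from C3. C10-C7 forms and O8-C6 breaks. C3-O8 rises to a double bond, C6-C11 rises to a double bond, and C11-C7 drops to a single bond.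

B: And the payment you mentioned?

A: The forecaster reasoned that the ring would lose its aromatic stabilisation on the way to the ketone. It expected that loss to put the barrier above that of a simple allyl vinyl ether.

B: The transition state in question has the boat shape. What would that add?

A: The forecaster judged the boat to be dearer than the chair. It reasoned that eclipsing would cost energy. It also expected poorer orbital alignment of the allyl ends with the ring.

B: What picture of the two changing bonds would come from that?

A: The forecaster pictured both partial bonds as long. The boat was thought to bring the chain ends closer, which should keep C10-C7 shorter than in a chair. The breaking bond should be clearly stretched.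

B: And the place of the saddle point on the path?

A: The forecaster argued that the ring's loss should push the transition state toward the product. It concluded that the transition state would be central rather than early.

B: Then to the calculation. Take the new bond.

A: The computed path ends with a C10-C7 distance of 1.57 Å at the product end of the path, and the saddle point has a C10-C7 distance of 2.28 Å at the transition state. The forecast of 2.20 Å for C10-C7 came out 0.08 Å too short, which counts as a hit.

B: Now the bond that goes.

A: The optimised structures have an O8-C6 distance of 1.42 Å at the reactant end of the path and then an O8-C6 distance of 2.21 Å at the transition state. The forecast of 1.95 Å for O8-C6 came out 0.26 Å too short.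

B: How far has each bond come at the saddle point?

A: For that question, charges are IAO charges and bond orders are Wiberg bond orders in the IAO basis, at B3LYP-D3(BJ)/def2-SVP. The saddle point carries a bond order of 0.34 for C10-C7 at the transition state and a bond order of 0.25 for O8-C6. C10-C7 stands at 35% of its change in bond order. O8-C6 stands at 74% of its change in bond order. On average the two forming and breaking bonds stand at 55% of their change in bond order. The blind forecast that the transition state would be central holds: this is a central transition state.

B: What of the sequence along the path?

A: On that point, along the path O8-C6 changes before C10-C7. Along the path the bonds change in one stage.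

B: And the bonds of the chain and the ring?

A: In the chain the saddle point shows a bond order of 1.54 for C6-C11 at the transition state and a bond order of 1.43 for C11-C7. The carbonyl link stands at a bond order of 1.47 for C3-O8.

B: What do the two ends of the breaking bond carry?

A: The reactant has O8 with a charge of -0.33 e at the reactant end of the path and C6 with a charge of -0.04 e. The saddle point has O8 with a charge of -0.46 e at the transition state and C6 with a charge of -0.16 e.

B: How high is the climb, and where does the step end?

A: For the energies, unless something else is named, barriers are counted from the reactant at its lowest located minimum and given in free energy (harmonic, 1 atm), in the gas phase, at ωB97M-V/def2-TZVP//B3LYP-D3(BJ)/def2-SVP. The step carries a 6.5 kcal/mol reaction energy in free energy (harmonic, 1 atm) between the reactant and the product, each at its lowest located minimum at ωB97M-V/def2-TZVP//B3LYP-D3(BJ)/def2-SVP in the gas phase.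

B: Does a continuum medium change the picture of the climb?

A: At B3LYP-D3(BJ)/def2-SVP, in electronic energy, a conductor-like polarizable continuum model of acetonitrile in place of the gas phase lowers the barrier, counted from the reactant at its lowest located minimum, by 2.1 kcal/mol. At B3LYP-D3(BJ)/def2-SVP, in electronic energy, a conductor-like polarizable continuum model of toluene in place of the gas phase lowers the barrier, counted from the reactant at its lowest located minimum, by 1.1 kcal/mol.

B: And the barrier across the functionals?

A: One set of structures, the saddle point and the minima on both sides as optimised at B3LYP-D3(BJ)/def2-SVP, gives a barrier in free energy (harmonic, 1 atm) above the reactant at its lowest located minimum in the gas phase of 36.8 kcal/mol at B3LYP-D3(BJ)/def2-SVP, 40.8 kcal/mol at PBE0-D3(BJ)/def2-SVP, 38.8 kcal/mol at PBE0-D3(BJ)/def2-TZVP, 43.4 kcal/mol at ωB97X-D/def2-TZVP and 43.9 kcal/mol at ωB97M-V/def2-TZVP. The blind forecast of 40.0 kcal/mol for the barrier in free energy (harmonic, 1 atm) above the reactant at its lowest located minimum at ωB97M-V/def2-TZVP//B3LYP-D3(BJ)/def2-SVP in the gas phase came out 3.9 kcal/mol too low.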